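The azide `C[Si](C)(C)[N:1]=[N+:5]=[N-:8]` carries a trimethylsilyl group on N1, the substituted nitrogen. N5 stands in the middle of the chain with a formal positive charge, and N8 is the free terminal nitrogen with a formal negative charge. The alkene `COC(=O)O[CH:4]=[CH2:7]` has two unlike ends: C4 holds one hydrogen and the oxygen of the carbonate group, whereas C7 is a bare methylene end. Each molecule thus offers two reacting ends, and two pairings are possible. Either pairing makes two new bonds and closes a ring of five atoms: N1, N5, N8, C7 and C4.

One path, called substituted carbon at substituted nitrogen, forms N1-C4 and N8-C7: `C[Si](C)(C)[N:1]=[N+:5]=[N-:8].COC(=O)O[CH:4]=[CH2:7]>>COC(=O)O[C@H:4]1[N:1]([Si](C)(C)C)[N:5]=[N:8][CH2:7]1`. Its ring `COC(=O)O[C@@H:4]1[CH2:7][N:8]=[N:5][N:1]1[Si](C)(C)C` has the oxygen-bearing C4 bonded to the silylated N1 and the methylene C7 bonded to N8. The other path, called substituted carbon at terminal nitrogen, forms N1-C7 and N8-C4: `C[Si](C)(C)[N:1]=[N+:5]=[N-:8].COC(=O)O[CH:4]=[CH2:7]>>COC(=O)O[C@@H:4]1[N:8]=[N:5][N:1]([Si](C)(C)C)[CH2:7]1`. Its ring `COC(=O)O[C@H:4]1[CH2:7][N:1]([Si](C)(C)C)[N:5]=[N:8]1` has C4 bonded to N8 and C7 bonded to the silylated N1. On both paths C4-C7 drops to a single bond and N1-N5 drops to a single bond, while N5 and N8 are drawn doubly bonded in both rings.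

Which pairing should have the lower barrier, judged from the structures alone? The forecaster reasoned that the carbonate oxygen on C4 would push electron density onto C7. It reasoned that C7 would be the nucleophilic end of the alkene and that C4 would stabilize positive character through the oxygen. The forecaster judged that N8 would be the electrophilic end of the azide. It thought that N1 would hold more of the filled density and that the electropositive silicon would reinforce this. The forecaster expected that the filled alkene orbital and the empty azide orbital would supply the main interaction. Pairing C7 with N8 should then suit both partners and would put C4 next to N1. The reverse pairing would force C7 onto the electron-rich N1 and C4 onto N8. The forecaster argued that this reverse pairing would fight the polarization of both partners. The forecaster expected that the substituted carbon at substituted nitrogen path would have the lower barrier. It guessed the size of the gap as well.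

Unless something else is named, an energy here is an electronic energy at ωB97M-V/def2-TZVP on geometries from B3LYP-D3(BJ)/def2-SVP in the gas phase and a barrier is counted from the separated molecules. On the order of the two barriers, the blind forecast that the substituted carbon at substituted nitrogen path would have the lower barrier holds: the barrier in electronic energy above the separated molecules at ωB97M-V/def2-TZVP//B3LYP-D3(BJ)/def2-SVP in the gas phase on the substituted carbon at substituted nitrogen path, 20.6 kcal/mol, is lower than that on the substituted carbon at terminal nitrogen path, 23.8 kcal/mol. The blind forecast of 3.5 kcal/mol for the gap by which the substituted carbon at substituted nitrogen path would lie below the other, both barriers taken in electronic energy above the separated molecules at ωB97M-V/def2-TZVP//B3LYP-D3(BJ)/def2-SVP in the gas phase, came out 0.3 kcal/mol too large, which counts as a hit. In the calculation, the barrier in electronic energy above the separated molecules at ωB97M-V/def2-TZVP//B3LYP-D3(BJ)/def2-SVP in the gas phase of the substituted carbon at substituted nitrogen path lies 3.2 kcal/mol below that of the substituted carbon at terminal nitrogen path. The substituted carbon at substituted nitrogen path is favoured over the substituted carbon at terminal nitrogen path, of the paths computed. For the two ring products, the reaction energy in electronic energy between the separate, relaxed molecules of the two sides at ωB97M-V/def2-TZVP//B3LYP-D3(BJ)/def2-SVP in the gas phase on the substituted carbon at terminal nitrogen path, -24.8 kcal/mol, is higher than that on the substituted carbon at substituted nitrogen path, -30.2 kcal/mol.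

The next question concerns the two transition states, where the reacting atoms form a ring of five atoms on each path. Charges are IAO charges and bond orders are Wiberg bond orders in the IAO basis, at B3LYP-D3(BJ)/def2-SVP. How far have the new bonds come at these saddle points? N1-C4 has made 35% of its change in bond order at the transition state of the substituted carbon at substituted nitrogen path, and N8-C7 has made 43% of its change in bond order. On the rival path, N1-C7 has made 40% of its change in bond order at the transition state of the substituted carbon at terminal nitrogen path, and N8-C4 has made 39% of its change in bond order. At the transition state of the substituted carbon at terminal nitrogen path, N1-C7 and N8-C4 are about equally far along. The transition state is early in both paths.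

How is charge spread over the reacting atoms? The alkene carbons C4 and C7 carry a charge of 0.08 e on C4 at the transition state of the substituted carbon at substituted nitrogen path and a charge of -0.31 e on C7. On the rival path C4 and C7 carry a charge of 0.03 e on C4 at the transition state of the substituted carbon at terminal nitrogen path and a charge of -0.28 e on C7. For the terminal nitrogen the calculation has a charge of -0.19 e on N8 at the transition state of the substituted carbon at substituted nitrogen path beside a charge of -0.21 e on N8 at the transition state of the substituted carbon at terminal nitrogen path. At the silylated nitrogen, the charge on N1 at the transition state of the substituted carbon at terminal nitrogen path, -0.41 e, is more positive than that at the transition state of the substituted carbon at substituted nitrogen path, -0.45 e.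

Beside the barriers already given stands a second pair: the barrier in electronic energy above the separated molecules at B3LYP-D3(BJ)/def2-SVP in the gas phase on the substituted carbon at terminal nitrogen path, 17.2 kcal/mol, is higher than that on the substituted carbon at substituted nitrogen path, 14.0 kcal/mol.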